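Both reactions share one alkene, `O=[N+]([O-])[CH:1]=[CH2:6]`, and both use the same reacting chain of three nitrogens, an azide. For the 4-cyanophenyl member the whole reaction is `N#Cc1ccc([N:7]=[N+:4]=[N-:5])cc1.O=[N+]([O-])[CH:1]=[CH2:6]>>N#Cc1ccc([N:7]2[N:4]=[N:5][C@H:1]([N+](=O)[O-])[CH2:6]2)cc1`. The 4-fluorophenyl member has the azide `Fc1ccc([N:7]=[N+:4]=[N-:5])cc1` in its place and is otherwise identical.

Which bonds have to form? There are two in each reaction. N7-C6 joins the nitrogen bearing the aryl ring to the methylene end of the alkene. N5-C1 joins the terminal nitrogen to the carbon that bears the nitro group. C6-C1 drops to a single bond, and so does N7-N4. The product `N#Cc1ccc(N2C[C@@H]([N+](=O)[O-])N=N2)cc1` holds a five-membered ring.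

Where does the change sit? The aryl ring stands on N7, an atom that gains a bond. The varied group, cyano or fluorine, stands on the ring carbon opposite the one bonded to N7. It sits on no atom that gains a bond, and next to none.

What does this exchange do to the barrier? Energies enter here, and unless the sentence names something else, read every energy as electronic energy at ωB97M-V/def2-TZVP on geometries from B3LYP-D3(BJ)/def2-SVP in the gas phase and every barrier as measured from the separated molecules. For the pair at hand, going from the 4-fluorophenyl member to the 4-cyanophenyl member raises the barrier in electronic energy above the separated molecules at ωB97M-V/def2-TZVP//B3LYP-D3(BJ)/def2-SVP in the gas phase by 1.8 kcal/mol, from 14.8 kcal/mol to 16.6 kcal/mol.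

Does the exchange reach the forming bonds at the transition state? N7 carries the aryl ring. The bond to ask about next is N7-C6, and then N5-C1 at the other end of the azide. For all talk of bonds, the bond orders are of Wiberg's kind, in the IAO basis, at B3LYP-D3(BJ)/def2-SVP. Setting the two members side by side on both of these bonds, and on how evenly they change, the two members are about the same in the mean share of their change in bond order that the two forming bonds have made, the share of its change in bond order that N7-C6 has made, the share of its change in bond order that N5-C1 has made and the synchronicity, all at the transition state.

Where on the path does the saddle point stand in these two reactions? In the calculation, the transition state is early in both members.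

And where does each reaction end, once the five-membered ring has closed? Comparing the two products with their starting molecules, the reaction energy in electronic energy between the separate, relaxed molecules of the two sides at ωB97M-V/def2-TZVP//B3LYP-D3(BJ)/def2-SVP in the gas phase for the 4-fluorophenyl member, -28.9 kcal/mol, and that for the 4-cyanophenyl member, -28.9 kcal/mol, are about the same.

One question remains: what do the two barriers look like when taken from the method that supplied the geometries? Here the barrier in electronic energy above the separated molecules at B3LYP-D3(BJ)/def2-SVP in the gas phase for the 4-cyanophenyl member, 11.4 kcal/mol, is higher than that for the 4-fluorophenyl member, 10.1 kcal/mol.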